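Bonds to make and break, labels straight from the drawing: `O=[C:6]=[CH:7]Cl.C[C:1]1=[CH:2]C1>>C[C@@:1]12C[C@@H:2]1[C:6](=O)[C@H:7]2Cl`. The step drawn here, read from left to right, is a [2+2] cycloaddition of a ketene with an alkene to a cyclobutanone. C7-C1 and C6-C2 are the two new bonds on the product side. C7-C6 drops to a single bond, and C2-C1 drops to a single bond too. On the left stands chloroketene: C6 is double-bonded to the oxygen and to C7, and C7 carries a chlorine and a hydrogen. Its partner is methylcyclopropene, a three-membered carbon ring with C1 and C2 as the double-bonded pair and a methylene as third member; C1 carries the methyl group and C2 a hydrogen. On the right stands one bicyclic ketone: a four-membered ring of C1, C2, C6 and C7 shares C1-C2 with the three-membered ring. C6 is the carbonyl carbon, and the chlorine-bearing C7 is bonded to the methyl-bearing C1. The drawing marks a configuration at C1, C2 and C7.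

One set of geometries, optimised at B3LYP-D3(BJ)/def2-SVP, serves both levels; electronic energies in the gas phase are used throughout; by reaction energy is meant the difference between the separate, relaxed molecules of the two sides. At B3LYP/def2-SVP this step's reaction energy is -52.6 kcal/mol; at B3LYP-D3(BJ)/def2-SVP it is -58.9 kcal/mol: the reaction energy shifts by -6.3 kcal/mol. Within the class, over 85 counted steps, the shift has a median of -6.2 kcal/mol, eight of ten from -7.5 kcal/mol to -5.0 kcal/mol; this step, one of those counted, lies inside that span. On a further step of the class, the estimate of the reaction energy at B3LYP-D3(BJ)/def2-SVP is the value at B3LYP/def2-SVP less 6.2 kcal/mol, give or take 1.3 kcal/mol (how far that span reaches from its median); what the margin covers is the shift's spread among the counted steps, not the error of either level. Applied to this step, the rule turns -52.6 kcal/mol into -58.8 kcal/mol (less 6.2 kcal/mol); the calculation at B3LYP-D3(BJ)/def2-SVP has -58.9 kcal/mol, 0.1 kcal/mol away, inside the margin.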